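How far along its path does the saddle point of this step lie, and does it go with the others of its class?

Let us start at the reactant end of the path, before any bond has started to change, and read the whole step as drawn: `CN(C)C(=O)[C@H]1C[C@H:2]2[N:7]=[N:3][C@@H:5]1[CH:9]=[N:4]2>>CN(C)C(=O)[C@H]1C[CH:2]=[N:4][CH:9]=[CH:5]1.[N:3]#[N:7]`. Without labels, the reactant is `CN(C)C(=O)[C@H]1C[C@@H]2N=C[C@H]1N=N2`, and the two products are `CN(C)C(=O)[C@@H]1C=CN=CC1` and `N#N`. The step drawn here, read from left to right, is a retro-Diels-Alder loss of dinitrogen from the bicyclic adduct of an azine and an alkene.

Take the reactant apart atom by atom. It is a bicycle with two bridgehead carbons, C2 and C5, each bearing one hydrogen, and no atom in it carries a formal charge. Three bridges of two atoms each run between the bridgeheads. One bridge is made of N7 and N3, joined by a double bond, with N7 bonded to C2 and N3 bonded to C5. Another is made of C9 and N4, also joined by a double bond, with C9 bonded to C5 and N4 bonded to C2. C9 bears one hydrogen. The remaining bridge is all carbon: a methylene group on C2, then an unlabelled ring carbon bonded to C5. That unlabelled carbon bears one hydrogen and the dimethylamide group, attached through its carbonyl carbon.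

So the dimethylamide group sits next to C5, on the neighbouring ring carbon, and the methylene group sits next to C2. Apart from hydrogen, no substituent stands directly on C2, C5 or C9.

Now the bonds. C5-N3 breaks, and N7-C2 breaks in the same step. N3 and N7 leave the bicycle as one molecule of dinitrogen, and N3-N7 rises to a triple bond. The six-membered ring that stays is already present in the reactant: C2, N4, C9, C5, the unlabelled carbon and the methylene carbon. Within it, C2-N4 rises to a double bond, N4-C9 drops to a single bond, and C5-C9 rises to a double bond. The dimethylamide group stays on its carbon, now beside the carbon-carbon double bond at its C5 end, and the methylene group stays beside the carbon-nitrogen double bond at C2.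

A bond's progress is the share made of its change in Wiberg bond order from end to end of the path; the energies, electronic, in the gas phase, at B3LYP-D3(BJ)/def2-SVP, count from the minimum at the reactant end of the path. The barrier comes to 7.4 kcal/mol, the reaction energy to -34.6 kcal/mol. The saddle point in numbers: C5-N3 1.87 Å (bond order 0.55) and N7-C2 1.77 Å (bond order 0.60). There the two breaking bonds have come 38% of their way on the mean; in its class, 376 steps computed alike, the median is 39% and eight of ten lie between 36% and 42%: this step lies inside that span. Halved at the median of their reaction energies, -35.3 kcal/mol, these steps show a median of 38% at the saddle points of the more downhill half and of 39% in the other half: within a point of each other: in this class the two halves do not part; this step is of the less downhill half. Beside two other classes computed alike, from the most downhill on, each with its median reaction energy and the median of how far the bonds have come at its saddle points: this step's own class, 376 steps: -35.3 kcal/mol, 39%; 88 steps of the kind a ring closure of an alpha-diazoimine to a 1,2,3-triazole: -20.4 kcal/mol, 20%; 56 steps of the kind a 1,2-shift of silicon from carbon to oxygen in an acylsilane: +31.7 kcal/mol, 53%. Eight of ten or more of the steps of this step's class keep within 3 points of its median; allow for as much on a next step of the class.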